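Start with what sits on the reacting atoms. In `CC(=O)[C:6]#[N+:5][O-:3]` the carbon C6 carries an acetyl group on one side and is triply bonded to N5 on the other, and N5 bears the formal positive charge while O3 bears the negative one. In `CCO[C:4]#[CH:2]` the triple bond runs between C4, which carries the ethoxy group, and C2, which carries only a hydrogen. The product `CCO[c:4]1[c:6](C(C)=O)[n:5][o:3][cH:2]1` is a ring made of C6, N5, O3, C2 and C4. To get there, C6-C4 forms and O3-C2 forms, all in the same step, and the acetyl and ethoxy groups end up on neighbouring ring carbons.

From the structures alone, the forecaster reasoned that the two partners suit each other. It reasoned that the acetyl group makes the first molecule hungry for electrons, while the ethoxy group should make the alkyne ready to give them. The forecaster thought that bending the straight alkyne would cost something, but that the good pairing should offset much of this cost. The barrier was therefore expected to be low. For the energy released, the forecaster argued that two new single bonds made out of two pi bonds should pay well. It expected the flat, conjugated ring, with the acetyl group still conjugated to it, to add to the release.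

Now to the heights themselves, and a word on the convention comes before them: barriers are counted from the separated molecules; unless something else is named they are given in electronic energy, in the gas phase, at ωB97M-V/def2-TZVP//B3LYP-D3(BJ)/def2-SVP. For this ring closure the calculation gives a barrier of 15.6 kcal/mol in electronic energy above the separated molecules at ωB97M-V/def2-TZVP//B3LYP-D3(BJ)/def2-SVP in the gas phase. On that height, the blind forecast of 9.0 kcal/mol for the barrier in electronic energy above the separated molecules at ωB97M-V/def2-TZVP//B3LYP-D3(BJ)/def2-SVP in the gas phase was 6.6 kcal/mol too low. The other side of the step comes out as a reaction energy in electronic energy between the separate, relaxed molecules of the two sides at ωB97M-V/def2-TZVP//B3LYP-D3(BJ)/def2-SVP in the gas phase that comes to -88.9 kcal/mol. The blind forecast of -80.0 kcal/mol for the reaction energy in electronic energy between the separate, relaxed molecules of the two sides at ωB97M-V/def2-TZVP//B3LYP-D3(BJ)/def2-SVP in the gas phase was 8.9 kcal/mol too high.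

One saddle point can carry several such heights, depending on the method that evaluates the same geometries. Set side by side, the barrier in electronic energy above the separated molecules in the gas phase, always with the saddle point and the minima on both sides as optimised at B3LYP-D3(BJ)/def2-SVP, comes to 10.5 kcal/mol at B3LYP-D3(BJ)/def2-SVP, 16.9 kcal/mol at M06-2X/6-311+G(d,p), 14.0 kcal/mol at M06-2X/6-31G(d), 18.1 kcal/mol at ωB97X-D/def2-TZVP and 15.6 kcal/mol at ωB97M-V/def2-TZVP. Against the method that supplied the geometries, in electronic energy in the gas phase, the change from B3LYP-D3(BJ)/def2-SVP to M06-2X/6-31G(d)//B3LYP-D3(BJ)/def2-SVP raises the barrier, counted from the separated molecules, by 3.6 kcal/mol. With the bigger basis on the same functional, in electronic energy in the gas phase, the change from B3LYP-D3(BJ)/def2-SVP to M06-2X/6-311+G(d,p)//B3LYP-D3(BJ)/def2-SVP raises the barrier, counted from the separated molecules, by 6.4 kcal/mol. Further, in electronic energy in the gas phase, the change from B3LYP-D3(BJ)/def2-SVP to ωB97X-D/def2-TZVP//B3LYP-D3(BJ)/def2-SVP raises the barrier, counted from the separated molecules, by 7.6 kcal/mol.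

What remains is the surrounding medium. For the aromatic solvent, going from the gas phase to a conductor-like polarizable continuum model of toluene at B3LYP-D3(BJ)/def2-SVP, in electronic energy, raises the barrier, counted from the separated molecules, by 1.5 kcal/mol, and going from the gas phase to the SMD (solvation model based on density) continuum model of toluene at B3LYP-D3(BJ)/def2-SVP, in electronic energy, raises the barrier, counted from the separated molecules, by 1.8 kcal/mol. For the nitrile solvent, going from the gas phase to a conductor-like polarizable continuum model of acetonitrile at B3LYP-D3(BJ)/def2-SVP, in electronic energy, raises the barrier, counted from the separated molecules, by 2.7 kcal/mol, and going from the gas phase to the SMD (solvation model based on density) continuum model of acetonitrile at B3LYP-D3(BJ)/def2-SVP, in electronic energy, raises the barrier, counted from the separated molecules, by 2.7 kcal/mol.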